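The one bond that has to be made in `C/[N:1]=[CH:8]/[N-:5][N+:7]#[C:6]c1ccncc1>>C[n:1]1[cH:8][n:5][n:7][c:6]1-c1ccncc1` is C6-N1, and as drawn no bond has to be broken. In the reactant, N1 carries the methyl group and is doubly bonded to C8, which bears a hydrogen and links to N5. N5 holds the formal negative charge and N7 the formal positive charge, and N7 is triply bonded to C6, which carries the pyridine ring. N1 and C6 are the two ends of this chain, and they are the atoms that join. The product `C[n:1]1[cH:8][n:5][n:7][c:6]1-c1ccncc1` holds a five-membered ring. In the drawn product, C8-N1 drops to a single bond, C6-N7 drops to a double bond and N5-C8 rises to a double bond. As drawn, from left to right, this step is a ring closure of an N-imidoyl nitrile imine to a 4H-1,2,4-triazole.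

How far apart do C6 and N1 stand at the transition state? How far has each bond order moved by then? Does either end of the new bond change its charge on the way there? How high is the barrier, and where does the step end?

The charges are IAO charges and the bond orders are of Wiberg's kind, in the IAO basis, at B3LYP-D3(BJ)/def2-SVP. The optimised transition state has C6-N1 measuring 2.46 Å at the transition state, and the path ends with C6-N1 measuring 1.38 Å at the product end of the path. The transition state shows C6-N1 with a bond order of 0.19 at the transition state, and C6-N1 has made 12% of its change in bond order. The chain between the two ends carries N5-C8 with a bond order of 1.18, C6-N7 with a bond order of 2.19 and C8-N1 with a bond order of 1.75. This is an early transition state, and along the path the bonds change in one stage. The two atoms of the new bond begin as C6 with a charge of 0.08 e at the reactant end of the path and N1 with a charge of -0.34 e. The transition state then holds C6 with a charge of 0.15 e at the transition state and N1 with a charge of -0.32 e.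

The height of the step comes next. What follows is free energy (harmonic, 1 M) at B3LYP-D3(BJ)/def2-TZVP on geometries from B3LYP-D3(BJ)/def2-SVP in the gas phase, with each barrier counted from the reactant at its lowest located minimum, wherever nothing else is named. The calculation gives a barrier of 6.5 kcal/mol in free energy (harmonic, 1 M) above the reactant at its lowest located minimum at B3LYP-D3(BJ)/def2-TZVP//B3LYP-D3(BJ)/def2-SVP in the gas phase. Does a continuum medium move this climb? Going from the gas phase to the SMD (solvation model based on density) continuum model of acetonitrile at B3LYP-D3(BJ)/def2-SVP, in electronic energy, moves the barrier, counted from the reactant at its lowest located minimum, by 0.3 kcal/mol: the two values count as about the same. The step closes with a reaction energy of -46.1 kcal/mol in free energy (harmonic, 1 M) between the reactant and the product, each at its lowest located minimum at B3LYP-D3(BJ)/def2-TZVP//B3LYP-D3(BJ)/def2-SVP in the gas phase. For steps of this kind the more reliable ωB97M-V/def2-TZVP puts the reaction energy about 9 kcal/mol lower than B3LYP-D3(BJ)/def2-TZVP does, which would make it about -55 kcal/mol in free energy for this step.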